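The question: what happens to the bonds in the step `[H]/N=[C:1](/N)[CH2:3][N:7]=[C:4]=O>>[H]/N=[C:1](/N)[N:7]1[C:4](=O)[CH2:3]1`, and what is its barrier in two kinds of calculation? The reactant is one molecule with two functional groups joined by a methylene group. C1 is the carbon of an amidine group: it bears an amino group and a doubly bonded nitrogen that carries a hydrogen. C3 is the methylene carbon between C1 and N7, and N7 is the nitrogen of an isocyanate group, doubly bonded to C4, which is in turn doubly bonded to oxygen. Sorted by what happens to the bonds, this step stands with steps that start from one molecule, from a public data set, recomputed alike, in which likewise a carbon-carbon bond forms, a carbon-nitrogen bond forms, a carbon-carbon bond breaks and a carbon-nitrogen double bond becomes a single bond. In the steps of one class the same bonds change and the same ones share an atom; the members have at most 10 non-hydrogen atoms. In the step, C3-C1 breaks and C3-C4 forms, which gives the methylene carbon a new carbon neighbour. C1-N7 forms, and N7-C4 drops to a single bond. At the saddle point the reacting atoms form a ring of four atoms. The product `[H]/N=[C:1](/N)[N:7]1[CH2:3][C:4]1=O` holds a new three-membered ring of N7, C3 and C4, with C4 as its carbonyl carbon, and the amidine carbon C1 now bears N7 in the place of C3. Counted from the minimum at the reactant end of the path: electronic energies, gas phase, geometries from B3LYP-D3(BJ)/def2-SVP throughout. Between B3LYP-D3(BJ)/def2-SVP and ωB97M-V/def2-TZVP this step's barrier moves by -3.5 kcal/mol: from 99.8 kcal/mol to 96.3 kcal/mol. Among the 101 steps of its class computed alike the median move is -0.3 kcal/mol; between -3.8 kcal/mol and +4.2 kcal/mol lie eight of ten: this step lies inside that span. The class's median move is small, -0.3 kcal/mol, so it is the allowance that counts; for a next step of this class computed alike, add the class's median to its barrier at B3LYP-D3(BJ)/def2-SVP and allow 4.5 kcal/mol either way for the barrier at ωB97M-V/def2-TZVP: it held in eight of ten or more of these steps. This step's own two misses: 3.5 kcal/mol with nothing added, 3.2 kcal/mol with the median added (99.5 kcal/mol against 96.3 kcal/mol); the second is within the allowance. This step belongs to the 101 steps counted.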